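The bonds to make and to break, by their labels, can be read from the reaction as drawn: `COC(=O)C[C:2]#[N+:3][S-:1].O=C[CH:7]=[CH2:6]>>COC(=O)C[C:2]1=[N:3][S:1][C@H:7](C=O)[CH2:6]1`. As drawn, from left to right, this step is a 1,3-dipolar cycloaddition of a nitrile sulfide to an alkene. C2-C6 and S1-C7 are the two bonds to make. Nothing is broken outright: C2-N3 and C6-C7 each give up one bond order and remain as bonds. The nitrile sulfide is a chain of three atoms, C2, N3 and S1. C2 is joined to N3 by a triple bond, and N3 to S1 by a single bond. As drawn, N3 carries the positive formal charge and S1 the negative one. Besides N3, C2 holds one substituent, a methylene group that leads on to a methyl ester. The second molecule is acrolein. C6 is the methylene end of its carbon-carbon double bond, with two hydrogens, and C7 is the other end, with one hydrogen and the formyl group. The two ends of the three-atom chain each meet one end of the alkene: C2 joins C6, and S1 joins C7. C2-N3 goes from triple as drawn to double as drawn, and C6-C7 drops to a single bond. The product is a five-membered ring of C2, N3, S1, C7 and C6, with sulfur bonded to nitrogen and the formal charges gone. C2 now bears the double bond to N3, the new bond to C6 and the ester side chain. C7 bears S1, C6, the formyl group and one hydrogen, and it is a stereocentre, drawn with one configuration. Gas phase, electronic energies, barriers from the complex of the two partners; the geometries come from B3LYP-D3(BJ)/def2-SVP. Counted from the separated molecules this step's barrier at M06-2X/def2-TZVP is 5.7 kcal/mol: the two first bind to a complex 7.0 kcal/mol below them, and it is from that complex that the climb to the saddle point starts; so the barriers here count from it. This step's barrier reads 12.7 kcal/mol at M06-2X/def2-TZVP and 11.2 kcal/mol at ωB97M-V/def2-TZVP, a move by -1.5 kcal/mol. For that change the class's median is -0.9 kcal/mol over 667 steps computed alike; eight of ten lie between -1.5 kcal/mol and -0.3 kcal/mol; this step lies at the lower edge of that span. For a next step of this class computed alike: add the class's median to the barrier at M06-2X/def2-TZVP and allow for 0.6 kcal/mol: in eight of ten or more of these steps the sum lay that near the barrier at ωB97M-V/def2-TZVP. On this step itself 12.7 kcal/mol with the median added gives 11.8 kcal/mol, 0.6 kcal/mol from the 11.2 kcal/mol at ωB97M-V/def2-TZVP: within that allowance; with nothing added the two barriers lie 1.5 kcal/mol apart; this step is itself among the 667 steps counted.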